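`C[N+:1](=[CH2:6])[N-:2]C(=O)C(F)(F)F.Clc1cccc([C:5]#[CH:3])c1>>C[N:1]1[CH2:6][C:5](c2cccc(Cl)c2)=[CH:3][N:2]1C(=O)C(F)(F)F`

`C[N+:1](=[CH2:6])[N-:2]C(=O)C(F)(F)F.N#CC[C:5]#[CH:3]>>C[N:1]1[CH2:6][C:5](CC#N)=[CH:3][N:2]1C(=O)C(F)(F)F`

The two reactions drawn here belong to one class: read from left to right, each is a 1,3-dipolar cycloaddition of an azomethine imine to an alkyne.

Both reactions start from one and the same azomethine imine, and the 3-chlorophenyl member and the cyanomethyl member use it unchanged. In that molecule N1 carries a methyl group, a formal positive charge and a double bond to the methylene carbon C6. N2, joined to N1, carries a formal negative charge and the trifluoroacetyl group. The partner in each case is a terminal alkyne, with a triple bond between C5 and C3 and a hydrogen on C3. In both reactions two bonds form: C6-C5 and N2-C3. No bond is drawn as broken. The C6-N1 double bond drops to a single bond, C5-C3 is drawn as a double bond in the product, and the formal charges on N1 and N2 are gone.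

The one group that is changed stands on C5, an atom that gains a bond. In the 3-chlorophenyl member, C5 bears a benzene ring directly, through a ring carbon, with the chlorine meta to that attachment. In the cyanomethyl member, C5 bears a methylene carbon that carries the cyano group.

Each product is a neutral five-membered ring of three carbon atoms and two adjacent nitrogen atoms. On that ring, N1 keeps its methyl group, N2 its trifluoroacetyl group, and C3 its hydrogen.

Gaps of 1.0 kcal/mol or less are left uncalled; the two barriers have the same kind of zero: the separated molecules; both media use one set of geometries, optimised in the gas phase; every barrier below is an electronic energy at B3LYP-D3(BJ)/def2-SVP.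

In the gas phase the barrier is 7.2 kcal/mol for the 3-chlorophenyl member and 5.4 kcal/mol for the cyanomethyl member, a gap of 1.8 kcal/mol with the cyanomethyl member as the lower.

The 3-chlorophenyl member's barrier stands at 9.5 kcal/mol and the cyanomethyl member's at 8.2 kcal/mol in a conductor-like polarizable continuum model of toluene: the cyanomethyl member has the lower barrier, by 1.3 kcal/mol.

The change from the gas phase to the conductor-like model of toluene moves the 3-chlorophenyl member's barrier by +2.3 kcal/mol and the cyanomethyl member's by +2.8 kcal/mol; the gap between the two, counted as the cyanomethyl member's barrier less the 3-chlorophenyl member's, changes from -1.8 kcal/mol to -1.3 kcal/mol, by 0.5 kcal/mol.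

With 150 pairs of 171 reactions of this class counted, a barrier's move has a median size of 1.8 kcal/mol, a gap's move one of 0.3 kcal/mol, and eight of ten gaps move by no more than 0.7 kcal/mol; of the 104 pairs whose gap is called in the gas phase, the order in the conductor-like model of toluene is the same in 92, the reverse in none and too close to call in 12; this pair is among those counted.

With a further pair of the class in view, the gap in the gas phase carries over to the conductor-like model of toluene as it is, within 0.7 kcal/mol in eight cases of ten; the barriers themselves move at least twice as far: 1.8 kcal/mol in the median against 0.3 kcal/mol; none of these numbers says how accurate the continuum model is.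

This pair's gap moves by 0.5 kcal/mol, within the allowance of 0.7 kcal/mol; the pair's order holds: the cyanomethyl member has the lower barrier in the gas phase and in the conductor-like model of toluene.

How often such an estimate holds was counted on some computed cases of the class; for further cases it may hold less often.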